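`CCC[C:7](=[C:3]=[O:5])[C:4](C)=[O:1].C1C[C:9](=[O:6])C1`

Both reactions start from a ketene with an acetyl group on its substituted carbon, C7. In `CCC[C:7](=[C:3]=[O:5])[C:4](C)=[O:1]` the other group on C7 is propyl, and in `C[C:4](=[O:1])[C:7](=[C:3]=[O:5])c1ncco1` it is oxazol-2-yl. The partner in both cases is the ketone `[O:6]=[C:9]1CCC1`, which reacts through its carbonyl carbon C9 and its carbonyl oxygen O6. Two new bonds are drawn, O1-C9 and C3-O6, and they close a ring through O1, C4, C7, C3, O6 and C9, as in `CCC[C:7]1=[C:4](C)[O:1][C:9]2(CCC2)[O:6][C:3]1=[O:5]`. Within that ring C4-C7 rises to a double bond, while C7-C3, O1-C4 and C9-O6 each drop to a single bond. The varied group stands on C7. That atom forms no new bond to the ketone, and it sits between C3 and C4, within the chain of the ketene partner.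

The forecaster reasoned that O6 would attack C3 and that the barrier would depend mostly on how electrophilic C3 would be. A propyl group was expected to make C3 somewhat less electrophilic and to offer no way of spreading charge. The forecaster argued that the oxazol-2-yl ring would act as a conjugating acceptor. The ring should also lower the energy of the acceptor orbital on C3 and should spread the incoming negative charge over the ring. The forecaster concluded that the oxazol-2-yl member would have the lower barrier and that the electronic effect would set the size of the gap.

Barriers are counted from the separated molecules; unless something else is named they are given in electronic energy, in the gas phase, at ωB97M-V/def2-TZVP//B3LYP-D3(BJ)/def2-SVP. On the ordering of the two members, the blind forecast that the oxazol-2-yl member would have the lower barrier holds: the barrier in electronic energy above the separated molecules at ωB97M-V/def2-TZVP//B3LYP-D3(BJ)/def2-SVP in the gas phase for the oxazol-2-yl member, 3.8 kcal/mol, is lower than that for the propyl member, 6.3 kcal/mol. The blind forecast of 2.5 kcal/mol for the gap by which the oxazol-2-yl member would lie below the other, both barriers taken in electronic energy above the separated molecules at ωB97M-V/def2-TZVP//B3LYP-D3(BJ)/def2-SVP in the gas phase, came out exactly right, which counts as a hit. Across the change of group on C7, the barrier in electronic energy above the separated molecules at ωB97M-V/def2-TZVP//B3LYP-D3(BJ)/def2-SVP in the gas phase of the propyl member lies 2.5 kcal/mol above that of the oxazol-2-yl member.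

The transition states come next. The bond orders are of Wiberg's kind, in the IAO basis, at B3LYP-D3(BJ)/def2-SVP. The next bond to ask about is C3-O6, on the carbon joined to C7, and then O1-C9, at the far end of the chain. The propyl member shows lengths of 2.27 Å for O1-C9 and 1.98 Å for C3-O6 at the transition state of the propyl member. The oxazol-2-yl member has lengths of 2.33 Å for O1-C9 and 1.98 Å for C3-O6 at the transition state of the oxazol-2-yl member. Of the two forming bonds in this structure, at the transition state of the oxazol-2-yl member, C3-O6 is further along than O1-C9. Setting the members side by side for the second of these bonds, O1-C9 at the transition state of the propyl member, 2.27 Å, is shorter than that bond at the transition state of the oxazol-2-yl member, 2.33 Å. For the remaining measures of progress, the two members are about the same in the C3-O6 distance, the share of its change in bond order that O1-C9 has made and the share of its change in bond order that C3-O6 has made, all at the transition state. As for the position on the path, the transition state is early in both members.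

The step ends at the two products, `CCCC1=C(C)OC2(CCC2)OC1=O` and `CC1=C(c2ncco2)C(=O)OC2(CCC2)O1`. The reaction energy in electronic energy between the separate, relaxed molecules of the two sides at ωB97M-V/def2-TZVP//B3LYP-D3(BJ)/def2-SVP in the gas phase for the propyl member, -30.0 kcal/mol, is lower than that for the oxazol-2-yl member, -28.9 kcal/mol. One further pair of barriers closes the comparison. The barrier in electronic energy above the separated molecules at B3LYP-D3(BJ)/def2-SVP in the gas phase for the oxazol-2-yl member, -0.7 kcal/mol, is lower than that for the propyl member, 2.2 kcal/mol.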